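`C[Si](C)(C)O[C:8]1=[CH:9][CH2:1][O:3][C:5](=O)[CH2:6]1`

The bonds to watch are C6-C5 and C1-O3, the two that have to break in `C[Si](C)(C)O[C:8]1=[CH:9][CH2:1][O:3][C:5](=O)[CH2:6]1>>C[Si](C)(C)O[C:8]([CH:9]=[CH2:1])=[CH2:6].O=[C:5]=[O:3]`. Nothing new is joined here: no pair of atoms that is unbonded in the reactant ends up bonded in the products. All the other changes happen between atoms that are already neighbours.

Start by reading the reactant, `C[Si](C)(C)O[C:8]1=[CH:9][CH2:1][O:3][C:5](=O)[CH2:6]1`. Its ring has six members, one of them an oxygen. Going round from C8, the ring atoms are C8, C9, C1, O3, C5 and C6, and then back to C8. C8 holds the oxygen of the trimethylsilyl ether and has a double bond to C9. C1 is a methylene carbon between C9 and O3. O3 is the ring oxygen. C5 is the carbonyl carbon of the ester group, and C6 is a methylene carbon between C5 and C8.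

C5 and O3 are neighbours, so the two breaks cut the same pair of atoms out of the ring. C5 keeps its carbonyl oxygen, and this unit leaves as `O=[C:5]=[O:3]`. O3-C5 rises to a double bond. The four carbons left behind, C6, C8, C9 and C1, make up the chain of `[CH2:1]=[CH:9][C:8](=[CH2:6])O[Si](C)(C)C`. C6-C8 rises to a double bond. C9-C1 rises to a double bond. C8-C9 drops to a single bond. The silyl ether stays on C8 throughout. That makes six bonds that change in this one step.

The step drawn here, read from left to right, is a retro-hetero-Diels-Alder loss of carbon dioxide from a 3,6-dihydro-2-pyranone to a diene.

I want three things from the calculation. How high is the climb? Where along the way does the transition state lie? And do the two breaking bonds go together, or one after the other?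

For all that comes next, energies are given in electronic energy at B3LYP-D3(BJ)/def2-SVP in the gas phase, unless something else is named, and a barrier is counted from the minimum at the reactant end of the path. Also, the bond orders are of Wiberg's kind, in the IAO basis.

Begin near the start of the stretch and look at the two bonds holding the departing unit in the ring. At 3% of the stretch of the path in which the bonds change the electronic energy at B3LYP-D3(BJ)/def2-SVP in the gas phase is 8.9 kcal/mol above the minimum at the reactant end of the path, with C6-C5 at 1.53 Å (bond order 0.94), C1-O3 at 1.61 Å (0.81).

Now move to the top of the climb and check the same pair of bonds. At 46% of that stretch the energy is 27.9 kcal/mol, with C6-C5 at 1.67 Å (bond order 0.74), C1-O3 at 2.24 Å (0.25).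

This is the spot a chemist planning the reaction cares about. The climb comes out as a barrier in electronic energy above the minimum at the reactant end of the path at B3LYP-D3(BJ)/def2-SVP in the gas phase that comes to 27.9 kcal/mol. Beside it stands a barrier in electronic energy above the minimum at the reactant end of the path at ωB97M-V/def2-TZVP//B3LYP-D3(BJ)/def2-SVP in the gas phase that comes to 33.8 kcal/mol.

As to where the saddle sits, the transition state comes at 46% of the stretch of the path in which the bonds change, and judged by how far the bond changes have come, the transition state is central.

That leaves the question of timing between the two breaks. Along the path the bonds change in one stage. Along the path C6-C5 lags behind C1-O3. Each bond has its own mark on the way: C1-O3 is half changed at 31% of the stretch of the path in which the bonds change, and C6-C5 is half changed at 67% of that stretch.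

Now go to the far side of the stretch and look once more at what still ties the departing unit to the four carbons. At 98% of the stretch of the path in which the bonds change the electronic energy at B3LYP-D3(BJ)/def2-SVP in the gas phase is 10.5 kcal/mol above the minimum at the reactant end of the path, with C6-C5 at 2.35 Å (bond order 0.11), C1-O3 at 2.69 Å (0.01).

The point at 98% of that stretch is not the path's end: its energy stands 11.1 kcal/mol above the minimum at the product end of the path. The step as a whole comes out with a reaction energy of -0.6 kcal/mol in electronic energy between the minima at the two ends of the path at B3LYP-D3(BJ)/def2-SVP in the gas phase.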